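Look at what is drawn before you think about any energy. On one side you have the ketene `O=[C:6]=[CH:5]Cl`. Its central carbon, C6, has a double bond to oxygen and a double bond to C5, and C5 carries the chlorine and one hydrogen. On the other side you have the aldehyde `O=[N+]([O-])c1cccc([CH:3]=[O:7])c1`. Its carbon, C3, carries one hydrogen, a double bond to O7 and a benzene ring with a nitro group on it. Which groups stand on the reacting atoms, then? Chlorine on C5, the nitrophenyl ring on C3, two hydrogens, and the ketene oxygen on C6.

Which bonds have to change? Write the whole step out as `O=[C:6]=[CH:5]Cl.O=[N+]([O-])c1cccc([CH:3]=[O:7])c1>>O=[N+]([O-])c1cccc([C@@H:3]2[C@@H:5](Cl)[C:6](=O)[O:7]2)c1`. C5-C3 forms and C6-O7 forms. C5-C6 drops to a single bond, and C3-O7 drops to a single bond. The product is a lactone with a four-membered ring.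

Where is the fork? Both paths make the same bonds, and they go by different names: one ends in the trans lactone, `O=[C:6]1[O:7][C@H:3](c2cccc([N+](=O)[O-])c2)[C@H:5]1Cl`, the other in the cis lactone, `O=[C:6]1[O:7][C@H:3](c2cccc([N+](=O)[O-])c2)[C@@H:5]1Cl`. The two drawings differ at C5.

What might you say from the structures alone? A blind forecaster reasoned that the two barriers would differ only through contacts in the transition state. It thought that the outcome would hang on how the aryl group on C3 would lie against the chlorine on C5. The forecaster pictured the aryl group and the chlorine on the same side on the way to the cis lactone. The forecaster argued that the electron-poor ring would then lie near the polarizable chlorine and that this contact would be attractive. On the way to the trans lactone the aryl group should be turned outward, which would lose that contact and force a more twisted arrangement of the aldehyde against the ketene. The forecaster expected that the cis lactone path would have the lower barrier, and it guessed a figure for the gap.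

Energies now: barriers are counted from the separated molecules; unless something else is named they are given in electronic energy, in the gas phase, at ωB97M-V/def2-TZVP//B3LYP-D3(BJ)/def2-SVP. The blind forecast that the cis lactone path would have the lower barrier does not hold: the barrier in electronic energy above the separated molecules at ωB97M-V/def2-TZVP//B3LYP-D3(BJ)/def2-SVP in the gas phase on the trans lactone path, 17.0 kcal/mol, is lower than that on the cis lactone path, 18.8 kcal/mol. On the size of the gap, the blind forecast of 1.5 kcal/mol for the gap by which the cis lactone path would lie below the other, both barriers taken in electronic energy above the separated molecules at ωB97M-V/def2-TZVP//B3LYP-D3(BJ)/def2-SVP in the gas phase, came out 3.3 kcal/mol too large.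

What does that leave for the pair? The trans lactone path is favoured over the cis lactone path, of the paths computed, and the barrier in electronic energy above the separated molecules at ωB97M-V/def2-TZVP//B3LYP-D3(BJ)/def2-SVP in the gas phase of the trans lactone path lies 1.8 kcal/mol below that of the cis lactone path. The geometries have their own energies too: the barrier in electronic energy above the separated molecules at B3LYP-D3(BJ)/def2-SVP in the gas phase on the trans lactone path, 10.4 kcal/mol, is lower than that on the cis lactone path, 12.8 kcal/mol. What about the products measured against the starting molecules? In the calculation, the reaction energy in electronic energy between the separate, relaxed molecules of the two sides at ωB97M-V/def2-TZVP//B3LYP-D3(BJ)/def2-SVP in the gas phase on the cis lactone path, -34.7 kcal/mol, and that on the trans lactone path, -34.6 kcal/mol, are about the same.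

Now go inside the two transition states. How have the new bonds come along at that point? For the charges you will meet there, a word on terms: the bond orders are of Wiberg's kind, in the IAO basis and the charges are IAO charges, at B3LYP-D3(BJ)/def2-SVP. The transition state is early in both paths. Follow the trans lactone path to its saddle point and you find lengths of 2.57 Å for C5-C3 and 1.66 Å for C6-O7 at the transition state of the trans lactone path. At the transition state of the trans lactone path, C6-O7 is further along than C5-C3. Do the same on the cis lactone path and you reach lengths of 2.47 Å for C5-C3 and 1.72 Å for C6-O7 at the transition state of the cis lactone path. At the transition state of the cis lactone path, C5-C3 is less advanced than C6-O7.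

Where does the charge sit in each structure? Begin with the carbon that carries the chlorine: the charge on C5 at the transition state of the trans lactone path, -0.34 e, is more negative than that at the transition state of the cis lactone path, -0.31 e. Next comes the central carbon of the ketene: the charge on C6 at the transition state of the cis lactone path, 0.44 e, and that at the transition state of the trans lactone path, 0.43 e, are about the same. Then take the aldehyde oxygen: the charge on O7 at the transition state of the trans lactone path, -0.32 e, is more positive than that at the transition state of the cis lactone path, -0.38 e. For C3, the atom that carries the ring, you have a charge of 0.19 e on C3 at the transition state of the trans lactone path and a charge of 0.21 e on C3 at the transition state of the cis lactone path.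

Does the C6-O7 distance at the transition state go along with the barrier here?

In this pair the lower barrier in electronic energy above the separated molecules at ωB97M-V/def2-TZVP//B3LYP-D3(BJ)/def2-SVP in the gas phase goes with the shorter C6-O7 distance at the transition state.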